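A: Two bonds change in `c1(C)c(Cn2[n:5]cc3c(cccc3)c2=O)nc[nH]1.C=C[CH2:7][Br:3]>>[CH2:7]([n+:5]1cc2c(cccc2)c(=O)n1Cc1nc[nH]c1C)C=C.[Br-:3]`: N5-C7 forms and C7-Br3 breaks.

B: What do the two sides look like?

A: The substrate holds N5 in a six-membered ring, bonded to the ring nitrogen that bears the side chain. In the product N5 carries the allyl group and a formal positive charge, and bromide stands apart as the anion.

What happens here is a halide displacement at carbon by a pyridine-type ring nitrogen.

B: How high is the barrier of this step? And which energy do we mean by that word, counted from where?

A: One saddle point can carry several numbers, so let me fix terms: barriers start from the isolated molecules, in gas-phase electronic energy, where nothing else is named. Behind both geometries and energies stands OrbMol v2, which is a neural network potential. This step has a barrier that comes to 31.6 kcal/mol in electronic energy above the separated molecules. The path began from one initial conformer.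

B: That is the bare electronic energy. What does the next kind of energy on our list give?

A: Free energy (low modes after Grimme, 1 atm and 298 K) instead of electronic energy raises the barrier measured from the separate molecules by 14.4 kcal/mol. The step then has a barrier that comes to 46.0 kcal/mol in free energy above the separate molecules.

B: What is the treatment of low modes?

A: Grimme's treatment places each vibration's entropy between that of a harmonic oscillator and that of a free rotor, the softer vibrations closer to the rotor, while zero-point energy and enthalpy remain harmonic.

B: And the zero? The two molecules can be taken apart, or side by side as a pair.

A: This step also has a barrier that comes to 41.8 kcal/mol in electronic energy above the two partners' complex. Counting from the partners' complex instead of the separated molecules adds 10.2 kcal/mol to the electronic barrier. For free energy the step has a barrier that comes to 41.9 kcal/mol in free energy above the complex of both partners. The potential was trained to match ωB97M-V/def2-TZVPD.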